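`CC(C)(C)[N+:9]([B-:8](F)(F)[CH2:3][CH:5]=[CH2:6])=[CH2:4]`

Two fluorine atoms sit on the boron B8, a tert-butyl group sits on the nitrogen N9, and the carbon C4 next to N9 is a methylene end: `CC(C)(C)[N+:9]([B-:8](F)(F)[CH2:3][CH:5]=[CH2:6])=[CH2:4]>>CC(C)(C)[N:9]([B:8](F)F)[CH2:4][CH2:6][CH:5]=[CH2:3]`. The step drawn here, read from left to right, is a transfer of the allyl group from boron to the imine carbon within the adduct of an allylborane with an imine, over a ring of six, giving an aminoborane. The reactant, `[CH2:6]=[CH:5][CH2:3][B-:8](F)(F)[N+:9](=[CH2:4])C(C)(C)C`, is neutral overall and carries two formal charges, a negative one on B8 and a positive one on N9. Its N9-C4 link is drawn as a double bond. The allyl group is attached to boron through its methylene carbon C3, and its own double bond lies between C5 and C6. Read along the skeleton, the atoms C4, N9, B8, C3, C5 and C6 make an open chain, and the two ends of that chain, C4 and C6, are the carbon atoms that become bonded. The product, `[CH2:3]=[CH:5][CH2:6][CH2:4][N:9]([B:8](F)F)C(C)(C)C`, carries no formal charge. In it, C6-C4 forms as the new carbon-carbon bond and C3-B8 breaks. The allyl unit is now bound through C6, the carbon that was an alkene end in the reactant. C6-C5 drops to a single bond and C5-C3 rises to a double bond, which leaves C3 as the terminal alkene carbon. N9-C4 drops to a single bond. B8 is four-coordinate in the reactant and three-coordinate in the product. Geometries, harmonic frequencies and energies are all computed at B3LYP-D3(BJ)/def2-SVP in the gas phase; in this class one molecule becomes another; for both reaction energies the reactant side's energy is taken off the product side's: a difference between the reactant and the product, each at its lowest located minimum. The electronic reaction energy of this step, -21.7 kcal/mol, becomes -20.0 kcal/mol with zero-point energy: the correction amounts to +1.7 kcal/mol. The correction is a change in zero-point energy, the energy that every vibration keeps even at absolute zero: no molecule is gained or lost here, so the correction reflects stiffer or softer vibrations, not more or fewer of them. Whatever the class, over 14,077 computed steps in which one molecule becomes another, the largest with 26 non-hydrogen atoms, the median of the corrections is 0.0 kcal/mol and four in five fall between -0.9 kcal/mol and +1.8 kcal/mol; so a step of no known class is estimated by its electronic reaction energy unchanged, with 1.8 kcal/mol as the margin. Within the class, over 42 counted steps, the correction has its median at +1.8 kcal/mol; +1.4 kcal/mol to +2.2 kcal/mol holds four of five; the step told here stands inside that range. To estimate the reaction energy with zero-point energy of a further step of this class, add 1.8 kcal/mol to its electronic reaction energy and allow 0.4 kcal/mol, that range's farthest reach from its median; neither margin says how accurate a reaction energy is at this level: each measures the spread of the correction. On this step the coarser rule adds nothing: -21.7 kcal/mol against -20.0 kcal/mol computed, 1.7 kcal/mol apart, inside the coarser rule's margin of 1.8 kcal/mol. Worked with the class's median, -21.7 kcal/mol plus 1.8 kcal/mol comes to -19.9 kcal/mol, 0.1 kcal/mol from the computed -20.0 kcal/mol, inside the class's margin of 0.4 kcal/mol; of the two the class's rule lands nearer.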